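`O=C(c1ccc([C:1]#[N+:6][S-:9])cc1)C(F)(F)F.Br[C:3]#[CH:8]>>O=C(c1ccc(-[c:1]2[n:6][s:9][c:3](Br)[cH:8]2)cc1)C(F)(F)F`

`COCc1ccc([C:1]#[N+:6][S-:9])cc1.Br[C:3]#[CH:8]>>COCc1ccc(-[c:1]2[n:6][s:9][c:3](Br)[cH:8]2)cc1`

Taken from left to right as drawn, the one reaction is a 1,3-dipolar cycloaddition of a nitrile sulfide to an alkyne and so is the other.

Both the trifluoroacetyl member and the methoxymethyl member use bromoacetylene as one partner, and in both the other partner is a para-substituted benzene ring carrying a nitrile sulfide. So the left-hand side of each reaction holds two separate molecules. In the nitrile sulfide, C1 is bonded to the benzene ring and triple-bonded to N6; N6 carries a formal plus charge, and S9, bonded to N6, carries a formal minus charge. In bromoacetylene, C3 carries the bromine, C8 carries the hydrogen, and a triple bond joins the two.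

The right-hand side of each reaction holds one neutral molecule with a new ring of five atoms. That ring runs C1, N6, S9, C3, C8 and back to C1. Two bonds are new: C1-C8 forms and S9-C3 forms. No bond breaks. C1-N6 and C8-C3, triple on the left-hand side, are ring bonds on the right-hand side. The formal charges on N6 and S9 are gone.

The one group that changes is the substituent on the benzene ring: trifluoroacetyl in the trifluoroacetyl member, methoxymethyl in the methoxymethyl member. On both sides of each reaction it is bonded to the ring carbon para to the one carrying C1. It stands on no atom whose bonds change and on no neighbour of one: the benzene ring lies between it and C1.

The same structures, those optimised at B3LYP-D3(BJ)/def2-SVP, are used at both levels; neither the kind of energy nor the medium changes: each number is an electronic reaction energy in the gas phase; one definition serves both members: right-hand side less left-hand side, taken between the separate, relaxed molecules of the two sides; two reaction energies within 1.0 kcal/mol of each other are too close to call; otherwise the more negative one is named as the lower.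

At B3LYP/def2-SVP, -77.7 kcal/mol is computed as the reaction energy of the trifluoroacetyl member, -76.4 kcal/mol as that of the methoxymethyl member; the trifluoroacetyl member's reaction energy is the lower of the two, by 1.3 kcal/mol.

At B3LYP-D3(BJ)/def2-SVP the reaction energy of the trifluoroacetyl member is -85.2 kcal/mol and that of the methoxymethyl member -83.9 kcal/mol; the difference comes to 1.3 kcal/mol, and the lower value belongs to the trifluoroacetyl member.

The methoxymethyl member's reaction energy less the trifluoroacetyl member's equals the energy of an exchange on paper, in which the methoxymethyl member's reaction runs forwards and the trifluoroacetyl member's backwards.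

The step from B3LYP/def2-SVP to B3LYP-D3(BJ)/def2-SVP changes the reaction energy of the trifluoroacetyl member by -7.5 kcal/mol and that of the methoxymethyl member by -7.5 kcal/mol; the difference is +1.3 kcal/mol both times: unchanged to the tenth.

Within the class (363 counted pairs from 281 reactions), this change of level shifts a reaction energy by 8.2 kcal/mol and the difference within a pair by 0.3 kcal/mol, median sizes; in eight pairs out of ten the difference changes by at most 0.9 kcal/mol; for the 216 pairs that can be ranked at B3LYP/def2-SVP, the ranking at B3LYP-D3(BJ)/def2-SVP is the same in 176, reversed in none and too close to call in 40; this pair was itself counted.

If the pair is a new one of this class, take the difference as it stands at B3LYP/def2-SVP and use that value at B3LYP-D3(BJ)/def2-SVP: eight pairs out of ten stay within 0.9 kcal/mol; the ranking is kept in 176 of 216 ranked pairs; the 0.3 kcal/mol of a difference compares with 8.2 kcal/mol for a reaction energy on its own: at least double; agreement between the two settings is counted; the accuracy of either level is a separate matter.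

The rule holds exactly here: the difference is the same to the tenth at both settings; the ranking is the same both times: the trifluoroacetyl member lies lower at B3LYP/def2-SVP and at B3LYP-D3(BJ)/def2-SVP.

How often such an estimate holds was counted on some computed cases of the class; for further cases it may hold less often.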